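The forecaster thought first of a six-carbon chain that should exchange its ends. The reactant `C1CC1[C:4]([CH2:5][CH2:9][CH:2]=[CH2:7])=[CH2:3]` carries a terminal double bond at each end of the chain C3, C4, C5, C9, C2, C7, and a cyclopropyl group stands on C4. As drawn, C9-C5 breaks and C7-C3 forms. C7-C2 and C4-C3 each drop to a single bond, while C2-C9 and C5-C4 each rise to a double bond. The product `C1CC1[C:4](=[CH2:5])[CH2:3][CH2:7][CH:2]=[CH2:9]` has the same connectivity as the reactant, with the cyclopropyl group again on a doubly bonded carbon.

The forecaster reasoned that the two sides of such a step would be equal in energy, so that the two halves of the path should mirror each other. It reasoned that the transition state would therefore have to be central, and that the forming and the breaking bond should have the same length there. For the barrier the forecaster assumed the value of the unsubstituted chain as its starting point. The forecaster argued that the cyclopropyl group on C4 could delocalize odd-electron density building up at that atom. That effect was expected to tighten the transition state somewhat, and it should take a small amount off the barrier. The forecaster judged the cyclopropyl ring to be a weaker delocalizing group than an aryl ring, so only a small correction was expected in both the barrier and the partial bond lengths.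

In the calculation the reacting atoms form a ring of six atoms in a chair shape, and along the path the bonds change in one stage. The calculated saddle point shows 2.05 Å for C7-C3 and 2.05 Å for C9-C5 at the transition state. For reference, the calculation gives C9-C5 measuring 1.55 Å at the reactant end of the path and C7-C3 measuring 1.54 Å at the product end of the path. To follow the electrons, charges are IAO charges and bond orders are Wiberg bond orders in the IAO basis, at B3LYP-D3(BJ)/def2-SVP. The calculation finds a C7-C3 bond order of 0.50 at the transition state and a C9-C5 bond order of 0.50. The four bonds of the two three-carbon fragments come next: the calculation gives a C2-C9 bond order of 1.43 and a C7-C2 bond order of 1.42 in the fragment without the ring. In the fragment that bears the cyclopropyl group it gives a C5-C4 bond order of 1.39 and a C4-C3 bond order of 1.39. By the same count, the two forming and breaking bonds have made 50% of their change in bond order on average, and the calculation assigns a synchronicity of 0.98 at the transition state.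

The height of the saddle point remains to be asked. For all that follows, energies are given in enthalpy at M06-2X/def2-SVP//B3LYP-D3(BJ)/def2-SVP in the gas phase, unless something else is named, and a barrier is counted from the reactant at its lowest located minimum. The calculation gives a barrier of 33.9 kcal/mol in enthalpy above the reactant at its lowest located minimum at M06-2X/def2-SVP//B3LYP-D3(BJ)/def2-SVP in the gas phase. Between the two sides it gives a reaction energy of -0.4 kcal/mol in enthalpy between the separate, relaxed molecules of the two sides at M06-2X/def2-SVP//B3LYP-D3(BJ)/def2-SVP in the gas phase.

The guesses can now be taken one at a time. On the position along the path, the blind forecast that the transition state would be central holds: the transition state is central. On the forming bond, the blind forecast of 1.92 Å for C7-C3 at the transition state came out 0.13 Å too short, which counts as a hit. On the breaking bond, the forecast of 1.92 Å for C9-C5 came out 0.13 Å too short, which counts as a hit. On the energy, the blind forecast of 32.0 kcal/mol for the barrier in enthalpy above the reactant at its lowest located minimum at M06-2X/def2-SVP//B3LYP-D3(BJ)/def2-SVP in the gas phase came out 1.9 kcal/mol too low, which counts as a hit.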